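Here is a sulfoxide on a cyclobutane carbon that also carries a benzyl group, with the whole change written out: `C[S@@:2](=[O:5])[C@@:9]1(Cc2ccccc2)CC[CH2:6]1>>C[S:2][OH:5].c1ccc(C[C:9]2=[CH:6]CC2)cc1`. As drawn, from left to right, this step is a sulfoxide syn elimination.

On the left stands one molecule, `C[S@@](=O)C1(Cc2ccccc2)CCC1`. Its sulfur, S2, carries a methyl group and the oxygen O5, and its bond to C9 is what ties it to the carbon skeleton. C9 bears the benzyl group and has no hydrogen of its own. C6 is the ring methylene carbon next to C9, and H6 is one of its two hydrogens. The carbon ring of this molecule has four members. S2 is drawn with a set configuration, and neither product has a stereocentre.

On the right stand two molecules. One is methanesulfenic acid, `C[S:2][OH:5]`. The other is `[CH:6]1=[C:9](Cc2ccccc2)CC1`, a cyclobutene with the benzyl group on its alkene carbon C9. The hydrogen that changes partners comes from the carbon next to the one carrying sulfur, and it ends up on the oxygen bonded to that same sulfur: H6-O5 forms and C6-H6 breaks. C9-S2 breaks as well, and that separates the two products. C6-C9 rises to a double bond. The sulfur-oxygen bond is drawn double on the left and single on the right.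

Both reaction energies are taken between the separate, relaxed molecules of the two sides, the reactant side's energy being taken off the product side's; throughout this class one molecule becomes two; the level is B3LYP-D3(BJ)/def2-SVP in the gas phase, for geometries and harmonic frequencies too. This step's reaction energy: 17.7 kcal/mol in electronic energy, 14.4 kcal/mol with zero-point energy; the correction is -3.3 kcal/mol. The correction is a change in zero-point energy, the energy that every vibration keeps even at absolute zero: two molecules made from one have fewer vibrations together than the one had. For the 8,144 computed steps of whatever class in which one molecule becomes two, the largest with 24 non-hydrogen atoms, the middle one of the corrections is -3.8 kcal/mol; four in five stay between -5.0 kcal/mol and -2.4 kcal/mol; where no class is known, take 3.8 kcal/mol off the electronic reaction energy and keep a margin of 1.4 kcal/mol. In this class by itself 93 steps are counted: a median correction of -2.9 kcal/mol, with four in five from -3.2 kcal/mol to -2.5 kcal/mol; the step told here stands under that range. On a further step of the class the estimate of the reaction energy with zero-point energy is its electronic reaction energy less 2.9 kcal/mol, give or take 0.4 kcal/mol, that range's farthest reach from its median; a margin here is on the correction alone, not on the reaction energy's own accuracy. The coarser rule, worked on this step, gives 13.9 kcal/mol where the calculation has 14.4 kcal/mol: 0.5 kcal/mol apart, inside the coarser rule's margin of 1.4 kcal/mol. The class's rule, worked likewise: 17.7 kcal/mol less 2.9 kcal/mol gives 14.8 kcal/mol, 0.4 kcal/mol from the computed 14.4 kcal/mol, inside the class's margin of 0.4 kcal/mol; the nearer estimate is the class's; a step beyond the end of the class's range that lies nearer the median can still lie inside the class's margin, which is that range's longer side.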